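`COC(=O)[N-:2]/[N+:4](C)=[N:6]/C.C/[CH:7]=[CH:3]\C>>COC(=O)[N:2]1[N:4](C)[N:6](C)[C@H:7](C)[C@@H:3]1C`

`C/[N:6]=[N+:4](\C)[N-:2]C(=O)C(F)(F)F.C/[CH:7]=[CH:3]\C>>C[N:6]1[N:4](C)[N:2](C(=O)C(F)(F)F)[C@@H:3](C)[C@H:7]1C`

One class holds both reactions shown: taken from left to right as drawn, either one is a 1,3-dipolar cycloaddition of an azimine to an alkene.

One group separates the two reactions: the methoxycarbonyl member carries a methoxycarbonyl group on N2, and the trifluoroacetyl member carries a trifluoroacetyl group there. The left-hand side of each reaction holds two separate molecules. One is the azimine, an open chain of three nitrogen atoms, drawn with a negative formal charge on N2, a positive formal charge on N4 and a double bond between N4 and N6; a methyl group stands on each of N4 and N6. The other is the alkene, with a double bond between C7 and C3 and a methyl group on each of these two carbons. The right-hand side of each reaction holds one molecule without formal charges, a saturated ring of five atoms in the sequence N2, N4, N6, C7, C3. Two bonds are new on the right-hand side: N6-C7 and N2-C3. N6-N4 drops to a single bond, and C7-C3 drops to a single bond. The changed group sits directly on N2, an atom whose bonds change, on both sides: at the negatively charged end of the chain on the left, and on the ring atom bonded to N4 and C3 on the right. Its carbonyl carbon is the atom attached to N2; the methoxy group or the trifluoromethyl group stands on that carbon.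

The four numbers rest on the structures optimised in the gas phase; the level B3LYP-D3(BJ)/def2-SVP and electronic energy are common to the four reaction energies; lower means more negative or less positive, and a lower member is named only where the two differ by more than 1.0 kcal/mol; for both members the reaction energy is taken between the separate, relaxed molecules of the two sides, right-hand side less left-hand side.

In the gas phase the methoxycarbonyl member shows a reaction energy of -41.5 kcal/mol, the trifluoroacetyl member one of -43.4 kcal/mol: a difference of 1.9 kcal/mol, and the trifluoroacetyl member lies lower.

In a conductor-like polarizable continuum model of toluene the reaction energy of the methoxycarbonyl member is -38.5 kcal/mol and that of the trifluoroacetyl member -40.1 kcal/mol: a difference of 1.6 kcal/mol, and the trifluoroacetyl member lies lower.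

On paper, the trifluoroacetyl member's reaction forwards and the methoxycarbonyl member's backwards add up to an exchange, whose energy is the trifluoroacetyl member's reaction energy less the methoxycarbonyl member's.

On going from the gas phase to the conductor-like model of toluene the reaction energy of the methoxycarbonyl member shifts by +3.0 kcal/mol, the one of the trifluoroacetyl member by +3.3 kcal/mol; with its sign, the difference is -1.9 kcal/mol before and -1.6 kcal/mol after the change, 0.3 kcal/mol apart.

In this class, where 289 pairs of 214 reactions are counted, 0.5 kcal/mol is the median size of a difference's change, 3.3 kcal/mol that of a reaction energy's shift; in eight pairs out of ten the change is 0.9 kcal/mol or less; ranking is possible in the gas phase for 224 pairs: in the conductor-like model of toluene the ranking comes out the same in 207, opposite in none, too close to call in 17; that count includes this pair.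

On a further pair from this class, no correction is applied: the difference in the gas phase is taken over in the conductor-like model of toluene, and eight times out of ten that misses by 0.9 kcal/mol or less; in 207 of the 224 ranked pairs the lower member stays the same; one reaction energy alone shifts by 3.3 kcal/mol in the median, at least double the 0.5 kcal/mol of a difference; whether the continuum model is right in itself, these counts do not say.

Carried over unchanged, this pair's difference would be off by 0.3 kcal/mol, within the 0.9 kcal/mol allowed; in the gas phase as in the conductor-like model of toluene, the lower reaction energy belongs to the trifluoroacetyl member.

How often such an estimate holds was counted on some computed cases of the class; for further cases it may hold less often.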